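`C/[CH:9]=[CH:2]/[CH2:5][O:6]/[CH:7]=[CH:1]\c1ccc(C(F)(F)F)cc1`

A: Start with the ends of the molecule. A methyl group sits on C9, an aryl ring carrying a trifluoromethyl group sits on C1, and O6 joins C5 to C7. The step as drawn is `C/[CH:9]=[CH:2]/[CH2:5][O:6]/[CH:7]=[CH:1]\c1ccc(C(F)(F)F)cc1>>C[C@H:9]([CH:2]=[CH2:5])[C@@H:1](c1ccc(C(F)(F)F)cc1)[CH:7]=[O:6]`.

B: Which bonds change?

A: C1-C9 forms and O6-C5 breaks. C7-O6 rises to a double bond, and so does C5-C2. C1-C7 drops to a single bond, and so does C2-C9. The reacting atoms form a ring of six atoms, a chair.

A: The step drawn here, read from left to right, is a Claisen-type [3,3]-sigmatropic rearrangement of an allyl vinyl or allyl aryl ether, sulfide or amine.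

B: What would one expect from the structures alone?

A: The methyl group on C9 should act as a mild donor and add a slight cost as C9 approaches C1. The forecaster reasoned that C1 would gain electron density as the carbon-oxygen bond loosened. It reasoned that the electron-poor aryl ring would stabilise that partial negative charge. The forecaster judged that these effects would roughly offset. It expected the conjugating aryl group to trim the barrier a little. The forecaster reasoned that trading a carbon-oxygen single bond and a carbon-carbon double bond for a carbon-carbon single bond and a carbon-oxygen double bond would be favourable. Losing the conjugation of the aryl ring with the enol ether double bond should cost a little. The less substituted alkene should cost a little too. The forecaster concluded that the step should stay clearly downhill.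

B: How high is the barrier?

A: The level is ωB97M-V/def2-TZVP//B3LYP-D3(BJ)/def2-SVP in the gas phase, the energies are given in electronic energy and a barrier is counted from the reactant at its lowest located minimum, unless something else is named. The calculation gives a 30.2 kcal/mol barrier in electronic energy above the reactant at its lowest located minimum at ωB97M-V/def2-TZVP//B3LYP-D3(BJ)/def2-SVP in the gas phase. The blind forecast of 27.0 kcal/mol for the barrier in electronic energy above the reactant at its lowest located minimum at ωB97M-V/def2-TZVP//B3LYP-D3(BJ)/def2-SVP in the gas phase came out 3.2 kcal/mol too low.

B: And with zero-point energy?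

A: That correction yields a 28.7 kcal/mol barrier in electronic energy with zero-point energy above the reactant at its lowest located minimum at ωB97M-V/def2-TZVP//B3LYP-D3(BJ)/def2-SVP in the gas phase.

B: What does enthalpy mean here?

A: The enthalpy of activation is the difference in enthalpy between the saddle point and the reactant, with zero-point and thermal terms counted in. For it the calculation has a 28.2 kcal/mol barrier in enthalpy above the reactant at its lowest located minimum at ωB97M-V/def2-TZVP//B3LYP-D3(BJ)/def2-SVP in the gas phase.

B: Free energy?

A: The harmonic treatment yields a 31.0 kcal/mol barrier in free energy (harmonic, 1 atm) above the reactant at its lowest located minimum at ωB97M-V/def2-TZVP//B3LYP-D3(BJ)/def2-SVP in the gas phase. Treating the low modes differently leaves a 29.9 kcal/mol barrier in free energy (low modes after Grimme, 1 atm) above the reactant at its lowest located minimum at ωB97M-V/def2-TZVP//B3LYP-D3(BJ)/def2-SVP in the gas phase.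

B: And the other standard state?

A: There the saddle point stands at a 31.0 kcal/mol barrier in free energy (harmonic, 1 M) above the reactant at its lowest located minimum at ωB97M-V/def2-TZVP//B3LYP-D3(BJ)/def2-SVP in the gas phase and a 29.9 kcal/mol barrier in free energy (low modes after Grimme, 1 M) above the reactant at its lowest located minimum at ωB97M-V/def2-TZVP//B3LYP-D3(BJ)/def2-SVP in the gas phase.

B: What do other levels make of the same geometries?

A: With the saddle point and the minima on both sides kept as optimised at B3LYP-D3(BJ)/def2-SVP, the barrier in electronic energy above the reactant at its lowest located minimum in the gas phase comes to 23.6 kcal/mol at B3LYP-D3(BJ)/def2-SVP, 31.0 kcal/mol at M06-2X/6-31G(d), 31.4 kcal/mol at M06-2X/def2-TZVP, 30.2 kcal/mol at ωB97X-D/def2-TZVP and 30.2 kcal/mol at ωB97M-V/def2-TZVP.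

B: How far does each move from the level of the geometry?

A: Taking them in turn, set against B3LYP-D3(BJ)/def2-SVP, M06-2X/6-31G(d)//B3LYP-D3(BJ)/def2-SVP raises the barrier, counted from the reactant at its lowest located minimum, by 7.4 kcal/mol; both barriers are in electronic energy in the gas phase. Then, set against B3LYP-D3(BJ)/def2-SVP, M06-2X/def2-TZVP//B3LYP-D3(BJ)/def2-SVP raises the barrier, counted from the reactant at its lowest located minimum, by 7.8 kcal/mol; both barriers are in electronic energy in the gas phase. And set against B3LYP-D3(BJ)/def2-SVP, ωB97X-D/def2-TZVP//B3LYP-D3(BJ)/def2-SVP raises the barrier, counted from the reactant at its lowest located minimum, by 6.6 kcal/mol; both barriers are in electronic energy in the gas phase.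

B: Where does the step lead?

A: The step shows a reaction energy of -12.0 kcal/mol in electronic energy between the minima at the two ends of the path at ωB97M-V/def2-TZVP//B3LYP-D3(BJ)/def2-SVP in the gas phase. The geometry's level has a reaction energy of -8.6 kcal/mol in electronic energy between the minima at the two ends of the path at B3LYP-D3(BJ)/def2-SVP in the gas phase. The calculation also holds a reaction energy of -12.9 kcal/mol in electronic energy between the reactant and the product, each at its lowest located minimum at ωB97M-V/def2-TZVP//B3LYP-D3(BJ)/def2-SVP in the gas phase. The blind forecast of -18.0 kcal/mol for the reaction energy in electronic energy between the reactant and the product, each at its lowest located minimum at ωB97M-V/def2-TZVP//B3LYP-D3(BJ)/def2-SVP in the gas phase came out 5.1 kcal/mol too low.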